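`c1(-c2ccccc2)cc(-n2cc(-c3ccc(cc3)C(O)=O)nn2)c[n:6]c1.[CH3:7][Br:2]`

Two bonds are on our board, N6-C7 and C7-Br2, and the step reads `c1(-c2ccccc2)cc(-n2cc(-c3ccc(cc3)C(O)=O)nn2)c[n:6]c1.[CH3:7][Br:2]>>O=C(O)c1ccc(-c2nnn(-c3cc(c[n+:6]([CH3:7])c3)-c3ccccc3)c2)cc1.[Br-:2]`. N6-C7 forms and C7-Br2 breaks. The change drawn is an SN2 attack on an alkyl halide by a pyridine-type ring nitrogen.

Let us look at what sits around the reacting atoms. N6 is the nitrogen of a six-membered ring, and the two ring carbons bonded to it carry hydrogen only. One carbon further out on one side stands a phenyl group; on the other side stands the triazole ring, joined through one of its nitrogens. A benzene ring on that triazole carries the carboxylic acid group. C7 is a methyl carbon, bonded to three hydrogens and Br2. In the product, N6 bears a formal positive charge and Br2 is a bromide anion.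

We have questions to put. How long are the two bonds at the saddle point? Which partner gives up charge there? How high does the barrier lie?

On the board goes a C7-Br2 distance of 1.94 Å at the reactant end of the path. Beside it we write N6-C7 at 1.88 Å and C7-Br2 at 2.50 Å at the transition state, and then an N6-C7 distance of 1.47 Å in the path's last minimum.

Now we turn to the bonding at the saddle point. Here, GFN2-xTB gave both the charges and the Wiberg bond orders. We read N6-C7 with a bond order of 0.43 at the transition state and C7-Br2 with a bond order of 0.51.

What about the flow of charge between the partners? In the calculation, the substrate has given up charge at the saddle point, and the bromomethane has taken up charge at the transition state.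

That leaves the height. The origin of energies and coordinates is OrbMol v2 (a neural network potential). Here, the zero is the complex of the two partners, with gas-phase electronic energy, unless said otherwise. The computation yields a 32.5 kcal/mol barrier for this step. The path began from a single starting conformer. The potential aims to copy ωB97M-V in def2-TZVPD.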